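In the reaction as drawn, `CC(=O)OCC[C@@:5]1([Cl:8])[N:3]=[N:1]1>>CC(=O)OCC[C:5][Cl:8].[N:3]#[N:1]`, the carbon C5 bears a chlorine atom, Cl8, and a chain that runs through two methylene groups to the oxygen of an acetate ester. As drawn, from left to right, this step is a loss of dinitrogen from a diazirine to a carbene. The reactant, `CC(=O)OCC[C:5]1([Cl:8])[N:3]=[N:1]1`, holds one ring of three atoms, closed by a nitrogen-nitrogen double bond. C5 has no hydrogen: its four bonds go to N1, N3, Cl8 and the neighbouring methylene carbon. N1 and N3 carry neither a hydrogen nor a substituent, and each is bonded only to C5 and to the other nitrogen. The ester group stands at the other end of the chain, with its carbonyl group and its methyl group, and none of these atoms is labelled. No atom bears a formal charge on either side of the arrow. Between reactant and products, C5-N3 breaks and C5-N1 breaks in the same step, so the ring opens and one molecule becomes two. N3-N1 rises to a triple bond, and these two nitrogen atoms leave as dinitrogen, `N#N`. The other product, `CC(=O)OCC[C:5][Cl:8]`, has C5 bonded to just two neighbours, Cl8 and the methylene carbon. C5-Cl8 is drawn as a single bond on both sides of the arrow. The two methylene groups, the ester oxygen and the carbonyl carbon keep their bonds as drawn, and no bond to hydrogen changes anywhere in the drawing. The geometries come from B3LYP-D3(BJ)/def2-SVP; the barriers, electronic energies in the gas phase, count from the reactant at its lowest located minimum. At B3LYP-D3(BJ)/def2-SVP this step's barrier is 35.1 kcal/mol, at B3LYP-D3(BJ)/def2-TZVP 30.0 kcal/mol: a move by -5.1 kcal/mol. In its class, 56 steps computed alike, the same change comes to -4.4 kcal/mol in the median and to between -5.3 kcal/mol and -3.3 kcal/mol in eight of ten: this step lies inside that span. In eight of ten or more of these steps the class's median, added to the barrier at B3LYP-D3(BJ)/def2-SVP, gave the barrier at B3LYP-D3(BJ)/def2-TZVP to within 1.1 kcal/mol: on a next step of the class computed alike allow for that much. For this step the sum is 30.7 kcal/mol and the barrier at B3LYP-D3(BJ)/def2-TZVP 30.0 kcal/mol: 0.7 kcal/mol apart, within the allowance; without the median added the miss is 5.1 kcal/mol; this step is itself among the 56 steps counted.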